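`N#CC[C:5]1(CC#N)[N:7]=[N:1][C:8]2(CCCC2)[S:2]1`

Two cyanomethyl groups sit on C5, and C8 is a ring carbon of a cyclopentane, in the step drawn as `N#CC[C:5]1(CC#N)[N:7]=[N:1][C:8]2(CCCC2)[S:2]1>>N#CC[C:5](CC#N)=[S+:2][C-:8]1CCCC1.[N:7]#[N:1]`.

The step drawn here, read from left to right, is a loss of dinitrogen from a 2,5-dihydro-1,3,4-thiadiazole to a reactive thiocarbonyl ylide, which goes on to a thiirane in the Barton-Kellogg olefination.

What does the reactant hold around these atoms? A five-membered ring runs from C5 to N7, N1, C8, S2 and back to C5. N7 and N1 are joined by a double bond. C5 carries, besides N7 and S2, its two cyanomethyl groups, each a methylene carbon with a cyano group at its end. C8 carries, besides N1 and S2, two methylene carbons of the cyclopentane, which shares only C8 with the other ring. Neither C5 nor C8 bears a hydrogen.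

What stands on the product side? There are two molecules. One is dinitrogen, N7 and N1 with a triple bond between them. The other is the ylide, in which S2 carries a formal positive charge and C8 a formal negative charge. C5 and C8 each have three neighbours there, and S2 lies between them.

Which bonds change in the drawing? C5-N7 breaks, and N1-C8 breaks. Neither product holds a bond between two atoms that were unbonded in the reactant. C5-S2 rises to a double bond.

Electronic energies in the gas phase are used throughout; by reaction energy is meant the difference between the separate, relaxed molecules of the two sides; the geometries come from B3LYP-D3(BJ)/def2-SVP and stay the same at both levels. This step's reaction energy reads 8.9 kcal/mol at M06-2X/def2-TZVP and 12.3 kcal/mol at ωB97M-V/def2-TZVP; that is a shift of +3.4 kcal/mol. In this class, with 36 steps counted, the median shift is +3.4 kcal/mol, with eight of ten between +2.2 kcal/mol and +4.1 kcal/mol; among those counted, this step lies inside that span. As to a further step of the class, add 3.4 kcal/mol to its reaction energy at M06-2X/def2-TZVP to estimate the one at ωB97M-V/def2-TZVP, usually to within 1.2 kcal/mol, that span's farthest reach from its median; such a margin covers the move from one level to the other and says nothing of the error left at the second. Worked on this step, 8.9 kcal/mol plus 3.4 kcal/mol makes 12.3 kcal/mol: the value at ωB97M-V/def2-TZVP, to the tenth; the rule aside, 3.4 kcal/mol separates the value at M06-2X/def2-TZVP from the value at ωB97M-V/def2-TZVP.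

How often such an estimate holds was counted on some computed cases of the class; for further cases it may hold less often.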